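How high is the barrier of `C[C:6](=O)[O:5]/[C:2](C)=[N:4]/c1ccncc1>>C[C:6](=O)[N:4](c1ccncc1)[C:2](C)=[O:5]`, and what does its transition state look like?

The forecaster reasoned that N4 and O5 sat on the same carbon C2 and that the acetyl group would therefore swing across in a single motion through a cyclic transition state holding N4, C2, O5 and C6. It expected that tight ring to force a poor angle of attack at C6, which would push the barrier up. The forecaster judged N4 a nucleophile of limited power, and it reasoned that the pyridine ring would draw density away from that nitrogen. Against this, the forecaster reasoned that the carbonyl oxygen on C6 could absorb negative charge as the new bond formed. It thought as well that O5 would leave more easily, since its lone pair should become part of a new carbonyl at C2. It expected the step to run downhill because N4 should end up conjugated with two carbonyl groups. The forecaster concluded that the tight ring would set the height of the barrier. The forecaster pictured a stretched N4-C6 bond at the transition state. It expected the O5-C6 bond to be extended past an ordinary ester bond. It guessed a central transition state.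

The step drawn here, read from left to right, is a Mumm rearrangement.

In the reactant, C2 carries a methyl group, a double bond to N4 and a single bond to O5. N4 carries the pyridine ring, and O5 carries the acetyl group, whose carbonyl carbon is C6. In the product, N4 carries the pyridine ring, C2 and C6, and C2 has a double bond to O5. As drawn, N4-C6 forms and O5-C6 breaks, while C2-O5 rises to a double bond and C2-N4 drops to a single bond.

Now to the calculation. What follows is electronic energy at ωB97M-V/def2-TZVP on geometries from B3LYP-D3(BJ)/def2-SVP in the gas phase wherever nothing else is named, with each barrier counted from the minimum at the reactant end of the path.

For the climb, the calculation gives a barrier in electronic energy above the minimum at the reactant end of the path at ωB97M-V/def2-TZVP//B3LYP-D3(BJ)/def2-SVP in the gas phase that comes to 18.9 kcal/mol. The blind forecast of 31.0 kcal/mol for the barrier in electronic energy above the minimum at the reactant end of the path at ωB97M-V/def2-TZVP//B3LYP-D3(BJ)/def2-SVP in the gas phase lies 12.1 kcal/mol over the calculated value. Over the whole step there is a reaction energy in electronic energy between the minima at the two ends of the path at ωB97M-V/def2-TZVP//B3LYP-D3(BJ)/def2-SVP in the gas phase that comes to -12.2 kcal/mol.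

The optimised transition state has a single imaginary frequency of 332i cm-1. Of the stretching of the two forming and breaking bonds in the imaginary mode, N4-C6 makes up 39%.

The bond being made shows an N4-C6 distance of 1.92 Å at the transition state. The forecast of 1.95 Å for N4-C6 is 0.03 Å longer than the calculated value and counts as a hit. The finished bond comes to an N4-C6 distance of 1.43 Å at the product end of the path. The bond being broken begins with an O5-C6 distance of 1.40 Å at the reactant end of the path, and the saddle point has an O5-C6 distance of 1.79 Å at the transition state. The forecast of 1.85 Å for O5-C6 is 0.06 Å longer than the calculated value and counts as a hit.

The look of the transition state comes next. The bond orders are of Wiberg's kind, in the IAO basis and the charges are IAO charges, at B3LYP-D3(BJ)/def2-SVP. Around C6, the saddle point holds an N4-C6 bond order of 0.40 at the transition state beside an O5-C6 bond order of 0.45. Around C2, it carries a C2-O5 bond order of 1.35 and a C2-N4 bond order of 1.47. On the atoms themselves, O5 shows a charge of -0.32 e on O5 at the reactant end of the path and a charge of -0.42 e on O5 at the transition state. For the attacking atom, the path has a charge of -0.32 e on N4 at the reactant end of the path and a charge of -0.28 e on N4 at the transition state. N4-C6 has made 38% of its change in bond order, and O5-C6 has made 53% of its change in bond order. The two forming and breaking bonds have made 45% of their change in bond order on average, with a synchronicity of 0.84 at the transition state. The blind forecast that the transition state would be central holds: this is a central transition state.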